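Look at what is drawn. In the azide `N#CC[N:1]=[N+:5]=[N-:3]` the chain of three nitrogens runs N1, N5, N3: N1 carries the cyanomethyl group, N5 stands in the middle, and N3 is the bare terminal nitrogen. In the alkene `CCO[C:2](C)=[CH2:4]` the double bond joins C2 to C4. C2 carries an ethoxy group and a methyl group, while C4 is a methylene end with only hydrogens on it.

What can these two do with each other? Each end of the azide chain can close onto one end of the double bond, and there are two ways to line them up. You have a fork. On the substituted carbon at substituted nitrogen path, `N#CC[N:1]=[N+:5]=[N-:3].CCO[C:2](C)=[CH2:4]>>CCO[C@@:2]1(C)[N:1](CC#N)[N:5]=[N:3][CH2:4]1`, the bonds that form are N1-C2 and N3-C4. On the substituted carbon at terminal nitrogen path, `N#CC[N:1]=[N+:5]=[N-:3].CCO[C:2](C)=[CH2:4]>>CCO[C@@:2]1(C)[N:3]=[N:5][N:1](CC#N)[CH2:4]1`, the partners swap, and N1-C4 and N3-C2 form. Either way the reacting atoms make a ring of five atoms at the transition state, and C2-C4 and N1-N5 each drop to a single bond. In `CCO[C@:2]1(C)[CH2:4][N:3]=[N:5][N:1]1CC#N` the ring bonds N1 to C2, and in `CCO[C@:2]1(C)[CH2:4][N:1](CC#N)[N:5]=[N:3]1` it bonds N1 to C4.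

Which pairing would you pick from the structures alone? The forecaster reasoned that the ethoxy group would push electron density onto C4 and leave C2 as the positive end of the double bond. It reasoned that the cyanomethyl group would make the azide a better acceptor. The forecaster thought that the alkene's filled orbital would meet the azide's empty orbital, with the big lobes on C4 and N3. It argued that pairing those two atoms would stabilise the transition state and force C2 onto N1. The charges should point the same way, with C4 reaching for N3 and a cation-like C2 captured at N1. The forecaster expected that the substituted carbon at substituted nitrogen path would have the lower barrier, and it guessed a size for the gap too.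

Energies are given in electronic energy at ωB97M-V/def2-TZVP//B3LYP-D3(BJ)/def2-SVP in the gas phase, unless something else is named, and a barrier is counted from the separated molecules. The blind forecast that the substituted carbon at substituted nitrogen path would have the lower barrier holds: the barrier in electronic energy above the separated molecules at ωB97M-V/def2-TZVP//B3LYP-D3(BJ)/def2-SVP in the gas phase on the substituted carbon at substituted nitrogen path, 17.3 kcal/mol, is lower than that on the substituted carbon at terminal nitrogen path, 23.3 kcal/mol. On the size of the separation, the blind forecast of 3.5 kcal/mol for the gap by which the substituted carbon at substituted nitrogen path would lie below the other, both barriers taken in electronic energy above the separated molecules at ωB97M-V/def2-TZVP//B3LYP-D3(BJ)/def2-SVP in the gas phase, came out 2.5 kcal/mol too small.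

Now walk to the saddle points, where the bond lengths come in. What does the pair of new bonds look like on the substituted carbon at substituted nitrogen path? N3-C4 at the transition state of the substituted carbon at substituted nitrogen path, 2.03 Å, is shorter than N1-C2, 2.37 Å. How far has each bond come? By bond order is meant the Wiberg bond order in the IAO basis, at B3LYP-D3(BJ)/def2-SVP. On that measure, N1-C2 stands at 20% of its change in bond order at the transition state of the substituted carbon at substituted nitrogen path, and N3-C4 stands at 44% of its change in bond order. At the transition state of the substituted carbon at substituted nitrogen path, N1-C2 is less advanced than N3-C4.

Turn to the substituted carbon at terminal nitrogen path and put both questions again. Its saddle point has N1-C4 at 2.14 Å and N3-C2 at 2.18 Å at the transition state of the substituted carbon at terminal nitrogen path. In bond order, N1-C4 stands at 35% of its change in bond order, and N3-C2 stands at 33% of its change in bond order. Where along the path do these saddle points stand? The transition state is early in both paths.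

Now set the two paths side by side. The substituted carbon at substituted nitrogen path is favoured over the substituted carbon at terminal nitrogen path, of the paths computed. For the gap between the two barriers, the barrier in electronic energy above the separated molecules at ωB97M-V/def2-TZVP//B3LYP-D3(BJ)/def2-SVP in the gas phase of the substituted carbon at substituted nitrogen path lies 6.0 kcal/mol below that of the substituted carbon at terminal nitrogen path.

What about the other side of the barrier, the products you drew at the start? The reaction energy in electronic energy between the separate, relaxed molecules of the two sides at ωB97M-V/def2-TZVP//B3LYP-D3(BJ)/def2-SVP in the gas phase on the substituted carbon at substituted nitrogen path, -33.1 kcal/mol, is lower than that on the substituted carbon at terminal nitrogen path, -31.5 kcal/mol. You can also read both saddle points at the level that gave the geometries. There, the barrier in electronic energy above the separated molecules at B3LYP-D3(BJ)/def2-SVP in the gas phase on the substituted carbon at terminal nitrogen path, 16.2 kcal/mol, is higher than that on the substituted carbon at substituted nitrogen path, 9.5 kcal/mol.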